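The starting molecule is an aminonitrile: one stereogenic carbon carries a cyano group, a primary amino group, a hydrogen and a cyclopropyl ring. The product is an open chain in which a positively charged nitrogen links an allyl group to a negatively charged carbon that keeps the cyano group. The labelled reaction is `N#C[C@H:5]([NH2:8])[CH:3]1[CH2:9][CH2:7]1>>N#C[CH-:5][NH2+:8][CH2:7][CH:3]=[CH2:9]`. The bond N8-C7 forms, while C5-C3 and C9-C7 break.

Reactant end of the path, transition state, product end: in that order, the labelled atoms' IAO charges, at B3LYP-D3(BJ)/def2-SVP, in e: C5 -0.01, -0.21, -0.46; C3 -0.11, -0.11, -0.14; C9 -0.27, -0.33, -0.25; C7 -0.26, -0.19, -0.16; N8 -0.53, -0.35, -0.15. C5 is the carbon that holds the cyano group and the amino nitrogen, and it is drawn with the formal negative charge in the product; among the labelled atoms C5 has become more negative by 0.20 e on the way to the transition state, more than any other. N8 is the amino nitrogen, bonded to C5 throughout and drawn as an ammonium centre in the product; the largest shift toward positive charge among the labelled atoms on the way to the transition state is N8's: 0.18 e. By the transition state about half of the shift in charge on the labelled atoms has taken place.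

Once more in the order reactant end of the path, transition state, product end, the bonds that change have these Wiberg orders (IAO basis, at B3LYP-D3(BJ)/def2-SVP): N8-C7 0.00, 0.41, 0.89; C5-C3 0.98, 0.48, 0.00; C9-C7 1.00, 0.38, 0.01; C3-C9 0.98, 1.42, 1.96. C9-C7 joins the two methylene carbons of the three-membered ring, and N8-C7 ties the nitrogen to one of these methylene carbons; among the bonds that form or break the one furthest along at the transition state is C9-C7, which breaks, at 63% of its change in bond order; the one least far along is N8-C7, which forms, at 46%. C5-C3 is the link between the cyano-bearing carbon and the ring carbon that bears a single hydrogen. In the mode that belongs to the single imaginary frequency of 561i cm-1 at the transition state, C5-C3 has the largest share of the stretching of the three forming and breaking bonds: 50%. For this rearrangement of the cyclopropyl aminonitrile into the allyl-substituted chain the calculation gives a barrier of 88.0 kcal/mol in electronic energy above the minimum at the reactant end of the path at ωB97M-V/def2-TZVP//B3LYP-D3(BJ)/def2-SVP in the gas phase.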